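The bonds at stake in `CC(C)=[C:9]=[O:7].CC[C:5](C)=[C:2]=O>>CC[C@@:5]1(C)[C:9](=C(C)C)[O:7][C:2]1=O` are C5-C9 and C2-O7, which form, and C5-C2 and C9-O7, each of which drops to a single bond. The step drawn here, read from left to right, is a [2+2] cycloaddition of two ketenes to a 4-alkylidene beta-lactone (the diketene type). The left side holds two separate ketenes. In dimethylketene, `CC(C)=[C:9]=[O:7]`, C9 is the central carbon of the cumulated chain, double-bonded to O7 on one side and on the other to a carbon that bears two methyl groups. In ethylmethylketene, `CC[C:5](C)=[C:2]=O`, C5 bears one ethyl group and one methyl group and is double-bonded to C2, which carries the ketene oxygen. The right side holds a single molecule, `CC[C@:5]1(C)[C:2](=O)[O:7][C:9]1=C(C)C`, with a four-membered ring of C5, C9, O7 and C2. C9 and O7 come from dimethylketene, C5 and C2 from ethylmethylketene. C5 has four carbon neighbours, namely the ethyl carbon, the methyl carbon, C9 and C2, and it is drawn as a stereocentre with a defined configuration. C9 carries a double bond outside the ring to the carbon with the two methyl groups. C2 is the lactone carbonyl carbon, with its oxygen outside the ring, and O7 is the ring oxygen.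

A reaction energy is the difference between the separate, relaxed molecules of the two sides; the energies are electronic, in the gas phase; the geometries come from B3LYP-D3(BJ)/def2-SVP and stay the same at both levels. This step's reaction energy is -35.5 kcal/mol at M06-2X/def2-TZVP and -38.1 kcal/mol at ωB97M-V/def2-TZVP, a shift of -2.6 kcal/mol. In this class, with 134 steps counted, the median shift is -1.9 kcal/mol and eight of ten fall between -2.5 kcal/mol and -1.3 kcal/mol; this step is not among those counted; it lies under that span. As to a further step of the class, take 1.9 kcal/mol off the value at M06-2X/def2-TZVP, and the result estimates its reaction energy at ωB97M-V/def2-TZVP, with a margin of 0.6 kcal/mol, as far as that span reaches from the median; the margin tells how well the one level can stand in for the other in this class, not how accurate either is. For this step the rule yields -35.5 kcal/mol less 1.9 kcal/mol, that is -37.4 kcal/mol; the calculation at ωB97M-V/def2-TZVP has -38.1 kcal/mol; the difference, 0.7 kcal/mol, is outside the margin.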